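`COC(=O)C[N:5]=[N+:6]=[N-:3].C[C:9](CO)=[CH2:7]>>COC(=O)C[N:5]1[N:6]=[N:3][CH2:7][C@:9]1(C)CO`

`COC(=O)C[N:5]=[N+:6]=[N-:3].C[C:9](C)=[CH2:7]>>COC(=O)C[N:5]1[N:6]=[N:3][CH2:7][C:9]1(C)C`

Taken from left to right as drawn, each of the two reactions is a 1,3-dipolar cycloaddition of an azide to an alkene.

Both reactions start from the same azide, whose chain of N5, N6 and N3 is attached through N5 to the methylene carbon of a methyl ester, and both alkenes have a terminal carbon, C7, doubly bonded to C9, which also bears a methyl group. On the left-hand side of the hydroxymethyl member, the azide stands beside an alkene whose C9 carries a hydroxymethyl group as its remaining substituent; in the methyl member, the alkene has a second methyl group in that position. The right-hand side of each reaction is a single molecule containing a five-membered ring of N5, N6, N3, C7 and C9. In both reactions, N5-C9 and N3-C7 are new bonds on the right-hand side. C9-C7 drops to a single bond, N5-N6 drops to a single bond, and the formal charges on N6 and N3 are gone. The one group that differs stands directly on C9, an atom whose bonds change, on each side of the reaction. On the right-hand side, it is attached to the ring at C9, and the oxygen of the hydroxymethyl group is bonded to the carbon attached to C9.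

Reactants and products keep the structures optimised at B3LYP-D3(BJ)/def2-SVP, at whichever level their energy is computed; what is compared throughout is the electronic reaction energy in the gas phase; reaction energies are ranked with their signs, the more negative being the lower, and not ranked at 1.0 kcal/mol or less apart; one definition serves both members: right-hand side less left-hand side, taken between the separate, relaxed molecules of the two sides.

The hydroxymethyl member's reaction energy at M06-2X/def2-TZVP amounts to -33.6 kcal/mol, the methyl member's to -27.3 kcal/mol: the hydroxymethyl member is lower in reaction energy by 6.3 kcal/mol.

The hydroxymethyl member has a reaction energy of -37.2 kcal/mol at ωB97M-V/def2-TZVP, the methyl member one of -30.7 kcal/mol; the two differ by 6.5 kcal/mol, with the hydroxymethyl member the lower.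

The difference, the methyl member's reaction energy less the hydroxymethyl member's, is what a formal exchange would cost or give: the methyl member's reaction forwards together with the hydroxymethyl member's backwards.

On going from M06-2X/def2-TZVP to ωB97M-V/def2-TZVP the reaction energy of the hydroxymethyl member shifts by -3.6 kcal/mol, the one of the methyl member by -3.4 kcal/mol: the difference goes from +6.3 kcal/mol to +6.5 kcal/mol, a change of 0.2 kcal/mol.

For this class the count runs over 837 pairs, which draw on 758 reactions: a pair's difference changes by a median of 0.2 kcal/mol, against 3.3 kcal/mol for a reaction energy alone, both as sizes; in eight pairs out of ten the change is 0.4 kcal/mol or less; ranking is possible at M06-2X/def2-TZVP for 538 pairs: at ωB97M-V/def2-TZVP the ranking comes out the same in 514, opposite in none, too close to call in 24; this pair is one of the pairs counted for the class.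

Given a further pair from this class, take the difference as it stands at M06-2X/def2-TZVP and use that value at ωB97M-V/def2-TZVP: eight pairs out of ten stay within 0.4 kcal/mol; the ranking is kept in 514 of 538 ranked pairs; one reaction energy alone shifts by 3.3 kcal/mol in the median, at least double the 0.2 kcal/mol of a difference; whether either level is right in itself, these counts do not say.

Carried over unchanged, this pair's difference would be off by 0.2 kcal/mol, within the 0.4 kcal/mol allowed; and the hydroxymethyl member keeps the lower reaction energy from M06-2X/def2-TZVP to ωB97M-V/def2-TZVP.

How often such an estimate holds was counted on some computed cases of the class; for further cases it may hold less often.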